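Notes to self, one step only. What the forecaster could see: the structures, the bonds that change, the level and the medium. What it could not see: any number from the calculation.

The step as drawn: `COC(=O)C[C@:3]12O[C@H:1]([CH:5]=[CH:7]1)[C:9](C(F)(F)F)=[C:2]2C(F)(F)F>>COC(=O)C[c:3]1o[cH:1][cH:5][cH:7]1.FC(F)(F)[C:9]#[C:2]C(F)(F)F`.

The step drawn here, read from left to right, is a retro-Diels-Alder loss of an alkyne from a 7-oxanorbornadiene to a furan.

Reading the reactant: C3 and C1 are the two bridgeheads, and the oxygen links them. C3 carries the methylene that leads to the methyl ester, and C1 carries one hydrogen. C3 is also joined to C7 and C2, while C1 is also joined to C5 and C9. A double bond joins C5 and C7, and another joins C9 and C2, where each carbon holds a trifluoromethyl group. Two bonds break, C3-C2 and C1-C9. That frees the alkyne, with C9-C2 as its triple bond. The oxygen bridge stays behind as the ring oxygen of the furan, where C3-C7 and C5-C1 rise to double bonds and C7-C5 drops to a single bond.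

The forecaster reasoned that the products should be much more stable than the reactant. It concluded that the transition state should be early. It expected both breaking bonds to be stretched at that point but not yet far from bonding distance. The forecaster reasoned that the quaternary C3 should make C3-C2 weaker than C1-C9 and more stretched. For the barrier it expected a height that heating could reach.

Now the optimised structures. The calculation has C3-C2 measuring 1.57 Å at the reactant end of the path and C3-C2 measuring 2.27 Å at the transition state. The forecast of 2.30 Å for C3-C2 was 0.03 Å too long, which counts as a hit.

For the bridgehead methine bond, the computed path has C1-C9 measuring 1.56 Å at the reactant end of the path and C1-C9 measuring 2.12 Å at the transition state. The forecast of 2.15 Å for C1-C9 was 0.03 Å too long, which counts as a hit. C3-C2 at the transition state, 2.27 Å, is longer than C1-C9, 2.12 Å.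

Next, how far the bonds have come. Charges are IAO charges and bond orders are Wiberg bond orders in the IAO basis. The saddle point shows a C3-C2 bond order of 0.31 at the transition state and a C1-C9 bond order of 0.38. The future triple bond stands with a C9-C2 bond order of 2.35. In the ring that becomes the furan, the same structure has a C3-C7 bond order of 1.30, a C5-C1 bond order of 1.30 and a C7-C5 bond order of 1.54. C3-C2 has covered 67% of the way to its product bond order, and C1-C9 has covered 60% of the way to its product bond order. On average the two breaking bonds stand at 63% of their change in bond order, with a synchronicity of 0.95 at the transition state. The blind forecast that the transition state would be early does not hold: the transition state is late. The path has a single stage.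

Charges on the four carbons of the breaking bonds, reactant end beside saddle point. The bridgehead with the ester arm has a charge of 0.22 e on C3 at the reactant end of the path and a charge of 0.22 e on C3 at the transition state. The other bridgehead has a charge of 0.08 e on C1 at the reactant end of the path and a charge of 0.06 e on C1 at the transition state. One alkyne carbon has a charge of -0.04 e on C9 at the reactant end of the path and a charge of -0.09 e on C9 at the transition state. Its partner has a charge of -0.05 e on C2 at the reactant end of the path and a charge of -0.12 e on C2 at the transition state.

Last question: how high is the climb? The level is B3LYP-D3(BJ)/def2-SVP in the gas phase and the energies are given in electronic energy, unless something else is named; a barrier is counted from the reactant at its lowest located minimum. For the step read from left to right, the calculation arrives at a reaction energy of 25.8 kcal/mol in electronic energy between the separate, relaxed molecules of the two sides at B3LYP-D3(BJ)/def2-SVP in the gas phase. The blind forecast that the products would be much more stable than the reactant does not hold at this level: the step is uphill in electronic energy. The climb to the transition state comes out as a barrier in electronic energy above the reactant at its lowest located minimum at B3LYP-D3(BJ)/def2-SVP in the gas phase that comes to 32.5 kcal/mol. The blind forecast of 28.0 kcal/mol for the barrier in electronic energy above the reactant at its lowest located minimum at B3LYP-D3(BJ)/def2-SVP in the gas phase was 4.5 kcal/mol too low.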